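`[F:9][C:3][F:2].CC(C)O[C:7]#[C:4]C(F)(F)F`

As drawn, C7 carries an isopropoxy group through its oxygen, C4 carries a trifluoromethyl group, and C3 carries two fluorine atoms, F9 and F2. C7 and C4 are joined by a triple bond on the left of the scheme and by a double bond on the right. The step is written as `[F:9][C:3][F:2].CC(C)O[C:7]#[C:4]C(F)(F)F>>CC(C)O[C:7]1=[C:4](C(F)(F)F)[C@:3]1([F:9])[F:2]`. The step drawn here, read from left to right, is an addition of a singlet carbene to an alkyne (a cyclopropene forms). Two bonds form, C3-C7 and C3-C4, and both end on the same carbene carbon.

What might the structures lead one to anticipate? The forecaster argued that the isopropoxy oxygen on C7 should push electron density toward C4. It reasoned that the carbene would attack as an electrophile through its empty p orbital and would seek C4. The trifluoromethyl group on C4 should oppose that attack somewhat, but the forecaster judged the oxygen's donation to be the stronger influence. C3-C4 was therefore expected to change ahead of C3-C7. The forecaster reasoned that the fluorine lone pairs would stabilize the carbene and that its addition should face a genuine barrier. The forecaster expected an early transition state with the new bonds still long, since the addition should release a great deal of energy. It expected a single stage through one transition state, with no intermediate.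

For the calculation, the level is B3LYP-D3(BJ)/def2-SVP in the gas phase, the energies are given in electronic energy and a barrier is counted from the complex of the two partners, unless something else is named, and by bond order is meant the Wiberg bond order in the IAO basis.

The atom to watch along the path is C3: the point at 26% of the stretch of the path in which the bonds change has an electronic energy at B3LYP-D3(BJ)/def2-SVP in the gas phase of 7.3 kcal/mol above the complex of the two partners, with 2.16 Å for C3-C7 (bond order 0.23), 2.61 Å for C3-C4 (0.20).

Where does the transition state lie? The transition state is reached at 33% of the stretch of the path in which the bonds change. The blind forecast that the transition state would be early holds: judged by how far the bond changes have come at the transition state, 32% on average (under 40% early, over 60% late), the transition state is early; the per cent of the stretch says where it lies on the way, which is another measure.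

How high does it stand? The calculation gives a barrier of 13.3 kcal/mol at ωB97M-V/def2-TZVP//B3LYP-D3(BJ)/def2-SVP in the gas phase, in electronic energy, above the complex of the two partners. For the path itself the figure is a barrier of 8.1 kcal/mol at B3LYP-D3(BJ)/def2-SVP in the gas phase, in electronic energy, above the complex of the two partners. The blind forecast of 13.0 kcal/mol for the barrier in electronic energy above the complex of the two partners at B3LYP-D3(BJ)/def2-SVP in the gas phase was 4.9 kcal/mol too high.

On the form of the path, the blind forecast that the path would run in one stage holds: the path has a single stage.

How do C3-C7 and C3-C4 share out the change along the path? C3-C7 is half changed at 40% of the stretch of the path in which the bonds change, and C3-C4 is half changed at 51% of that stretch. In the matter of sequence, the blind forecast that C3-C4 would change before C3-C7 along the path has the numbers leaning against it: they put C3-C7 ahead, though not by enough on every measure for a firm call.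

Back at C3, the point at 100% of the stretch of the path in which the bonds change has an electronic energy at B3LYP-D3(BJ)/def2-SVP in the gas phase of 34.4 kcal/mol below the complex of the two partners, with 1.42 Å for C3-C7 (bond order 1.01), 1.61 Å for C3-C4 (0.87).

At 100% of that stretch the path is not yet at its end: the energy there lies 22.9 kcal/mol above the minimum at the product end of the path. The step comes with a reaction energy of -57.3 kcal/mol at B3LYP-D3(BJ)/def2-SVP in the gas phase, in electronic energy, between the minima at the two ends of the path.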